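Groups on the reacting atoms first, straight from the drawing: `C[B-:7](C)([CH2:6][CH:8]=[CH2:4])[NH+:5]=[CH2:9]>>C[B:7](C)[NH:5][CH2:9][CH2:4][CH:8]=[CH2:6]`. As drawn, from left to right, this step is a transfer of the allyl group from boron to the imine carbon within the adduct of an allylborane with an imine, over a ring of six, giving an aminoborane. On the left stands one molecule. B7 bears a formal minus charge and two methyl groups, and N5 bears a formal plus charge and one hydrogen. C9 is an unsubstituted methylene end, double-bonded to N5. The allyl group is attached to B7 through its methylene carbon C6, and its double bond lies between C8 and C4. On the right stands one molecule again, with no formal charge on B7 or N5: a four-carbon chain that ends in a terminal alkene at one end and carries the nitrogen at the other, with the dimethylboron unit on that nitrogen. On the product side, C4-C9 is the new bond and C6-B7 is gone. N5-C9 drops to a single bond, C4-C8 drops to a single bond, and C8-C6 rises to a double bond. Both reaction energies are taken between the reactant and the product, each at its lowest located minimum, the reactant side's energy being taken off the product side's; in this class one molecule becomes another; energies, geometries and harmonic frequencies alike come from B3LYP-D3(BJ)/def2-SVP, gas phase; each species counts as an ideal gas at 1 atm, 298.15 K; what is called the entropy term is minus the temperature times the change of entropy: plus where entropy is lost, minus where it is gained. This step's reaction energy: -31.8 kcal/mol in electronic energy, -32.4 kcal/mol in free energy; the correction is -0.6 kcal/mol. This correction is made of +1.5 kcal/mol in zero-point energy and thermal enthalpy and -2.1 kcal/mol in the entropy term. Leaving the class aside and counting all 17,607 computed steps in which one molecule becomes another, none larger than 26 non-hydrogen atoms, the middle one of the corrections is +0.1 kcal/mol; four in five stay between -1.6 kcal/mol and +3.1 kcal/mol; so the rule by the count of molecules reads, for a step of no known class: its electronic reaction energy unchanged, with 3.0 kcal/mol as the margin. The 192 steps counted for this class have their median correction at +1.5 kcal/mol, and four in five of the corrections lie between +0.5 kcal/mol and +2.6 kcal/mol; this step lies under that range. For a further step of the class: add 1.5 kcal/mol to its electronic reaction energy to obtain the one in free energy; margin 1.1 kcal/mol (how far that range reaches from its median: at least four in five of the counted steps stay within that margin); the margins told here describe the correction's spread, not the reaction energy's accuracy; a class whose margin is over half of its median (1.1 kcal/mol on 1.5 kcal/mol) settles the correction's sign in four cases of five and leaves its size between +0.5 kcal/mol and +2.6 kcal/mol: the sign carries over, the amount does not. This step by the count of molecules: -31.8 kcal/mol unchanged, against -32.4 kcal/mol from the calculation, a gap of 0.6 kcal/mol, inside the count's margin of 3.0 kcal/mol. With the class's median instead, -31.8 kcal/mol plus 1.5 kcal/mol makes -30.3 kcal/mol, 2.1 kcal/mol away from the computed -32.4 kcal/mol, outside the class's margin of 1.1 kcal/mol; on this step the rule by the count of molecules is the closer of the two.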